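`CO[C:1](=[O:2])[N-:8][N+:5]#[C:7]CC(C)C`

The one bond to be made is C7-O2, and none has to be broken in `CO[C:1](=[O:2])[N-:8][N+:5]#[C:7]CC(C)C>>CO[c:1]1[o:2][c:7](CC(C)C)[n:5][n:8]1`. The step drawn here, read from left to right, is a ring closure of an N-acyl nitrile imine to a 1,3,4-oxadiazole. The ring closes through the carbonyl oxygen of the alkoxycarbonyl group on nitrogen, not through that group's alkoxy oxygen. The reactant carries a formal negative charge on N8 and a formal positive charge on N5, and N5 is joined to C7 by a triple bond. C1 is the carbonyl carbon of the methoxycarbonyl group on N8, double-bonded to O2 and single-bonded to the methoxy oxygen. C7 carries an isobutyl group, attached through its methylene carbon. The product is an uncharged five-membered ring, running O2, C1, N8, N5, C7 and back to O2. With that ring drawn in localised form, C1-O2 drops to a single bond and N8-C1 rises to a double bond. C7-N5, the triple bond of the reactant, stands as a double bond in the product. The barriers told here are electronic energies, all at B3LYP-D3(BJ)/def2-SVP; nothing was optimised in a solvent model: the gas-phase geometries are kept, and the energy in such a model is computed on them as they are; each barrier stands above the reactant at its lowest located minimum. This step's barrier stands at 12.3 kcal/mol in the gas phase and at 12.8 kcal/mol in a conductor-like polarizable continuum model of toluene, and the shift is +0.5 kcal/mol. With 134 steps of this class counted, the same change of medium shifts the barrier by +0.8 kcal/mol in the median, and by +0.3 kcal/mol to +1.0 kcal/mol in eight of ten; this step belongs to those counted and lies within that span. For a further step that belongs to this class, the class's rule gives that step's barrier in the conductor-like model of toluene as the one in the gas phase plus 0.8 kcal/mol; the margin that goes with the estimate is 0.5 kcal/mol, the farthest that the span runs from its median; the margin is on the shift alone, not on how true the continuum model is; at 0.5 kcal/mol the margin is over half of the median's 0.8 kcal/mol: the rule says which way the barrier shifts rather than how far. Worked through for this step, 12.3 kcal/mol plus 0.8 kcal/mol equals 13.1 kcal/mol, beside 12.8 kcal/mol computed in the conductor-like model of toluene, so that 0.3 kcal/mol lies between the two, inside the margin; the barrier in the gas phase, left as it is, lies 0.5 kcal/mol from the value computed in the conductor-like model of toluene.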